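I begin with what the forecaster could see. It had the structures and the bonds that change. It could see no number of the calculation. Here is the step as drawn: `c1(OC)c(CC=C(C)C)[c:4](c(cc1)C(/C=C/c1ccc(OC)cc1)=O)[O-:2].[Br:8][CH2:7]C=C>>c1(C(=O)/C=C/c2ccc(cc2)OC)[c:4](c(c(cc1)OC)CC=C(C)C)[O:2][CH2:7]C=C.[Br-:8]`. In kind, the step is a displacement of halide from an alkyl halide by an aryloxide. I read the drawing myself. O2 bears the negative charge and is bonded to the ring carbon C4. C7 is the methylene carbon of the allyl bromide, bonded to Br8. O2-C7 forms and C7-Br8 breaks.

Now I retrace the forecaster's reasoning, one step at a time. The forecaster reasoned that O2 would attack C7 from the back while bromide left. It argued that an anion and a neutral molecule should attract each other strongly. It expected the transition state to lie near the separated species in electronic energy. The forecaster reasoned that joining two molecules into one should cost free energy. It thought that the neighbouring vinyl group should lower the intrinsic barrier. The forecaster judged the oxygen to be a weak nucleophile for an oxyanion, because its charge should spread into the ring and the enone carbonyl. It thought that the large substrate should help to stabilise the charged transition state. The forecaster weighed these points and guessed one figure for the free energy barrier. It pictured C7-Br8 stretched and O2-C7 partly formed, and it guessed a length for each.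

That is the forecast. I turn to the calculation.

OrbMol v2 (a neural network potential) gave energies and coordinates. The measure is gas-phase free energy (low modes after Grimme, 298 K, 1 atm), from the separate molecules, if nothing else is said. I want the height first. The computation returns an 18.2 kcal/mol barrier. The blind guess of 12.0 kcal/mol for the barrier lies 6.2 kcal/mol under the calculated value. A single starting conformer underlies the barrier.

Now the bonds. GFN2-xTB yielded the Wiberg bond orders and the charges. The three bonds on my list show an O2-C7 bond order of 0.31 at the saddle point, a C7-Br8 bond order of 0.43 and a C4-O2 bond order of 1.29.

Then the charges. The substrate has given up charge at the transition state. The allyl bromide has taken up charge at the transition state.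

Lengths come next, and I take the forming bond to begin with. One picture has an O2-C7 separation of 1.45 Å at the product end of the path. The other has O2-C7 measuring 2.03 Å in the transition structure. The forecast of 2.05 Å for O2-C7 is 0.02 Å longer than the calculated value.

The breaking bond remains. One picture has C7-Br8 at 1.98 Å in the path's first minimum. The other has C7-Br8 measuring 2.52 Å in the transition structure. The forecast of 2.32 Å for C7-Br8 is 0.20 Å shorter than the calculated value. The potential was fitted to ωB97M-V in def2-TZVPD.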